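In the reaction `COc1ccccc1[SiH2:7][CH2:3]/[CH:9]=[CH:4]/C>>COc1ccccc1[SiH2:7][C@@H:4](C)[CH:9]=[CH2:3]`, the bond to be made is Si7-C4. The bond to be broken is Si7-C3. The step drawn here, read from left to right, is a 1,3-silyl shift of an allylsilane.

The reactant, `C/[CH:4]=[CH:9]/[CH2:3][SiH2:7]c1ccccc1OC`, is a silane with four groups on Si7: two hydrogens, a benzene ring and a four-carbon chain attached through C3. The benzene ring carries a methoxy group on the ring carbon next to the one bonded to Si7, the ortho position. In the chain, C3 is a methylene carbon bonded to Si7 and C9. C9 bears one hydrogen and is double-bonded to C4. C4 bears one hydrogen and a methyl group. The double bond is drawn trans, with C3 and the methyl group on opposite sides.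

The bond changes involve four atoms: Si7, C3, C9 and C4. Si7-C4 forms and Si7-C3 breaks. In the same step, C3-C9 rises to a double bond and C9-C4 drops to a single bond. The benzene ring, its methoxy group, the two hydrogens on Si7 and the methyl group on C4 are drawn unchanged on both sides.

The product, `[CH2:3]=[CH:9][C@H:4](C)[SiH2:7]c1ccccc1OC`, has a new bond from silicon to C4 and a new double bond at the end of the chain. C4 now bears Si7, the methyl group, one hydrogen and C9, four different groups, and it is drawn as a stereocentre of one defined configuration. C3 is now a terminal methylene carbon.

Counted from the reactant at its lowest located minimum; in this class one molecule passes through the saddle point; all at B3LYP-D3(BJ)/def2-SVP in the gas phase, the geometries and harmonic frequencies too. The energy that vibrations keep at absolute zero, the zero-point energy, differs between starting point and saddle point: that difference is added. A correction of -1.2 kcal/mol leads from 52.7 kcal/mol in electronic energy to 51.5 kcal/mol with zero-point energy. 145 reactions of the class are counted: their median correction is -1.1 kcal/mol, and four of five run from -1.3 kcal/mol to -0.9 kcal/mol. A margin of 0.2 kcal/mol around the electronic barrier less 1.1 kcal/mol took in at least four in five of these reactions: keep it for a further reaction. Here: 52.7 kcal/mol less 1.1 kcal/mol leaves 51.6 kcal/mol, against 51.5 kcal/mol computed: 0.1 kcal/mol apart, inside the margin.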